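`C=C[N:2]=[N+:5]=[N-:6].c1coc([C:7]#[CH:9])c1`

One group changes, and I fix that before anything else: the vinyl group on N2 of the azide gives way to an isopropyl group. The vinyl azide is `C=C[N:2]=[N+:5]=[N-:6]` and the isopropyl azide is `CC(C)[N:2]=[N+:5]=[N-:6]`. Both meet the same partner, `c1coc([C:7]#[CH:9])c1`, and that partner stays as it is. C7 and C9 are the two carbons of its triple bond, and C7 carries the furan ring.

I write the two reactions out. The vinyl one is `C=C[N:2]=[N+:5]=[N-:6].c1coc([C:7]#[CH:9])c1>>C=C[n:2]1[n:5][n:6][c:7](-c2ccco2)[cH:9]1`. The isopropyl one is `CC(C)[N:2]=[N+:5]=[N-:6].c1coc([C:7]#[CH:9])c1>>CC(C)[n:2]1[n:5][n:6][c:7](-c2ccco2)[cH:9]1`.

Now I read the drawings. N2 and N6 are the two ends of the azide chain, and N5 is its middle. Two bonds form: N2-C9 and N6-C7. N2, N5, N6, C7 and C9 end up in a ring of five atoms. The vinyl group joins N2 through a carbon of a double bond. The isopropyl group joins N2 through a carbon that bears two methyl groups. Either way, the varied group sits directly on an atom that gains a bond.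

Two questions, and I leave both open for now. What does the swap do to the barrier? And what, at the transition state, differs between the two members?

I take the barrier now. Here the level is ωB97M-V/def2-TZVP//B3LYP-D3(BJ)/def2-SVP in the gas phase, energies are told in electronic energy and a barrier is measured from the separated molecules, save where something else is named. Going from the vinyl member to the isopropyl member lowers the barrier in electronic energy above the separated molecules at ωB97M-V/def2-TZVP//B3LYP-D3(BJ)/def2-SVP in the gas phase by 1.3 kcal/mol, from 19.3 kcal/mol to 18.0 kcal/mol.

On to the transition states. By bond order is meant the Wiberg bond order in the IAO basis, by charge the IAO charge, at B3LYP-D3(BJ)/def2-SVP. The group stands on N2. I start with N2-C9 and keep N6-C7 beside it. The calculation finds that N2-C9 and N6-C7 are about equally far along at the transition state of the vinyl member. I commit to that and turn to the other member: at the transition state of the isopropyl member, N2-C9 and N6-C7 are about equally far along. Across the pair, the two members are about the same in the share of its change in bond order that N2-C9 has made, the share of its change in bond order that N6-C7 has made and the charge on C7, all at the transition state. And the position on the path? The transition state is early in both members.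

That leaves the charges on the reacting atoms. I begin at N2, the atom bearing the group. In the optimised structures, the charge on N2 at the transition state of the isopropyl member, -0.19 e, is more negative than that at the transition state of the vinyl member, -0.16 e. Then the terminal nitrogen, N6: the charge on N6 at the transition state of the vinyl member, -0.14 e, is more positive than that at the transition state of the isopropyl member, -0.17 e. On the partner I look at C9. The two structures carry -0.17 e on C9 at the transition state of the vinyl member and -0.19 e on C9 at the transition state of the isopropyl member.

Where does the step end? Both members close the ring, and the reaction energy in electronic energy between the separate, relaxed molecules of the two sides at ωB97M-V/def2-TZVP//B3LYP-D3(BJ)/def2-SVP in the gas phase for the vinyl member, -74.3 kcal/mol, is higher than that for the isopropyl member, -76.9 kcal/mol.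

One last look at the barriers in the calculation: the barrier in electronic energy above the separated molecules at B3LYP-D3(BJ)/def2-SVP in the gas phase for the vinyl member, 13.3 kcal/mol, and that for the isopropyl member, 12.4 kcal/mol, are about the same.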